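Which groups sit at the reacting atoms of `C[C:4]#[N+:3][CH2-:6].CCO[C:2]1=[CH:5]CCC1>>CCO[C@:2]12CCC[C@H:5]1[C:4](C)=[N:3][CH2:6]2`? C4 carries a methyl group and is bonded to N3, which bears the formal positive charge. N3 is bonded to the methylene end C6, which bears the formal negative charge. C2 carries the ethoxy group through its oxygen and is double-bonded to C5, which carries one hydrogen. The alkene ring has five members.

What kind of step joins them? The step drawn here, read from left to right, is a 1,3-dipolar cycloaddition of a nitrile ylide to an alkene. Two bonds form, C4-C5 and C6-C2, while C5-C2 drops to a single bond and N3-C4 drops from a triple to a double bond.

How high should the barrier be? The forecaster reasoned that the ylide would act as a strongly nucleophilic dipole and that the enol ether would be nucleophilic too. A poor electronic match of that kind should push the barrier up. Building a quaternary center at C2 beside the ethoxy group should add a further cost. The forecaster reasoned that the great reactivity of the ylide would work against both costs.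

How far down should the step go? The forecaster reasoned that the high-energy dipole would end as a stable cyclic imine. It reasoned that the charge separation would vanish and that the step would run strongly downhill.

What does the calculation give for the climb? Unless something else is named, barriers are counted from the separated molecules and given in electronic energy, in the gas phase, at ωB97M-V/def2-TZVP//B3LYP-D3(BJ)/def2-SVP. On that footing the saddle point stands at a barrier of 13.2 kcal/mol at ωB97M-V/def2-TZVP//B3LYP-D3(BJ)/def2-SVP in the gas phase, in electronic energy, above the separated molecules. On the height of this climb, the blind forecast of 12.0 kcal/mol for the barrier in electronic energy above the separated molecules at ωB97M-V/def2-TZVP//B3LYP-D3(BJ)/def2-SVP in the gas phase turned out 1.2 kcal/mol too low, which counts as a hit.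

What happens when the kind of energy is changed? Zero-point energy brings a barrier of 14.2 kcal/mol at ωB97M-V/def2-TZVP//B3LYP-D3(BJ)/def2-SVP in the gas phase, in electronic energy with zero-point energy, above the separated molecules. Enthalpy brings a barrier of 13.7 kcal/mol at ωB97M-V/def2-TZVP//B3LYP-D3(BJ)/def2-SVP in the gas phase, in enthalpy, above the separated molecules. Free energy comes next, with a barrier of 27.0 kcal/mol at ωB97M-V/def2-TZVP//B3LYP-D3(BJ)/def2-SVP in the gas phase, in free energy (harmonic, 1 atm), above the separated molecules. The treatment of low modes after Grimme gives each vibration an entropy between that of a harmonic oscillator and that of a free rotor, the closer to the rotor the softer the vibration, while zero-point energy and enthalpy stay harmonic. That treatment gives a barrier of 27.5 kcal/mol at ωB97M-V/def2-TZVP//B3LYP-D3(BJ)/def2-SVP in the gas phase, in free energy (low modes after Grimme, 1 atm), above the separated molecules. The molar standard state gives a barrier of 25.6 kcal/mol at ωB97M-V/def2-TZVP//B3LYP-D3(BJ)/def2-SVP in the gas phase, in free energy (low modes after Grimme, 1 M), above the separated molecules. Its harmonic counterpart stands at a barrier of 25.1 kcal/mol at ωB97M-V/def2-TZVP//B3LYP-D3(BJ)/def2-SVP in the gas phase, in free energy (harmonic, 1 M), above the separated molecules.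

From where is the climb counted? The two molecules can also start from the complex that they form. Counted from there, the saddle point stands at a barrier of 17.9 kcal/mol at ωB97M-V/def2-TZVP//B3LYP-D3(BJ)/def2-SVP in the gas phase, in electronic energy, above the complex of the two partners. The same complex, in free energy, gives a barrier of 19.0 kcal/mol at ωB97M-V/def2-TZVP//B3LYP-D3(BJ)/def2-SVP in the gas phase, in free energy (low modes after Grimme, 1 M), above the complex of the two partners. Counted from the complex of the two partners the barrier in electronic energy at B3LYP-D3(BJ)/def2-SVP in the gas phase is 7.1 kcal/mol higher than counted from the separated molecules. One caution: in a basis of this size each partner borrows the other's basis functions once the two are close, which lowers the complex and the transition state by a few kcal/mol against the separated molecules (basis-set superposition).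

Where does the step lead? The step has a reaction energy of -74.8 kcal/mol at ωB97M-V/def2-TZVP//B3LYP-D3(BJ)/def2-SVP in the gas phase, in electronic energy, between the separate, relaxed molecules of the two sides. The path spans a reaction energy of -67.2 kcal/mol at ωB97M-V/def2-TZVP//B3LYP-D3(BJ)/def2-SVP in the gas phase, in electronic energy, between the minima at the two ends of the path. The path also spans a reaction energy of -57.9 kcal/mol at B3LYP-D3(BJ)/def2-SVP in the gas phase, in electronic energy, between the minima at the two ends of the path. The blind forecast of -55.0 kcal/mol for the reaction energy in electronic energy between the separate, relaxed molecules of the two sides at ωB97M-V/def2-TZVP//B3LYP-D3(BJ)/def2-SVP in the gas phase turned out 19.8 kcal/mol too high.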